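Bonds to make and break in `COc1cccc([S@:6]([CH2:7][CH:5]=[CH2:3])=[O:8])c1>>COc1cccc([S:6][O:8][CH2:3][CH:5]=[CH2:7])c1`: C3-O8 has to form, C7-S6 has to break. The step drawn here, read from left to right, is a [2,3]-sigmatropic rearrangement of an allylic sulfoxide or selenoxide (the Mislow-Evans type).

Reactant first, `[CH2:3]=[CH:5][CH2:7][S@:6](=[O:8])c1cccc(OC)c1`. Sulfur S6 carries three groups: the oxygen O8, drawn doubly bonded to it; the allyl chain, attached through its methylene carbon C7; and an aryl ring. S6 is drawn as a stereocentre, the only one in the molecule. The chain runs C7, C5, C3, with a double bond drawn between C5 and C3, and C3 is the terminal methylene end. The aryl ring is a six-membered benzene ring with a methoxy group meta to sulfur.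

Now the changes. In the reactant O8 is bonded to S6 alone, and C3 has C5 as its only heavy-atom neighbour. C3-O8 joins these two ends of the reacting unit, and C7-S6 breaks. Three further bonds change order as drawn. C3-C5 drops to a single bond. C5-C7 rises to a double bond. S6-O8 drops to a single bond. At the saddle point the reacting atoms C3, C5, C7, S6 and O8 form a ring of five atoms. The aryl ring and its methoxy group stand outside that ring and keep all their bonds as drawn.

Product: `[CH2:7]=[CH:5][CH2:3][O:8][S:6]c1cccc(OC)c1`, an isomer of the reactant. New in it is the link from sulfur through oxygen to carbon: S6 now bears the aryl ring and O8, O8 bears S6 and C3, and C7 is the methylene end of the new double bond. As drawn, S6 is a stereocentre here no longer.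

In this class one molecule passes through the saddle point; level, geometries and harmonic frequencies: B3LYP-D3(BJ)/def2-SVP, gas phase; both barriers count from the reactant at its lowest located minimum. Vibrations keep half a quantum each even at absolute zero: the zero-point energy; its change on the way to the saddle point goes into the barrier. The barrier goes from 13.1 kcal/mol in electronic energy to 12.4 kcal/mol with zero-point energy: by -0.7 kcal/mol. 114 reactions of the class are counted: their median correction is -0.7 kcal/mol, and four of five run from -1.0 kcal/mol to -0.5 kcal/mol. Taking 0.7 kcal/mol off the electronic barrier of each of these reactions gave the one with zero-point energy to within 0.3 kcal/mol in at least four cases in five: the margin to keep. Here: 13.1 kcal/mol less 0.7 kcal/mol leaves 12.4 kcal/mol, against 12.4 kcal/mol computed: 0.0 kcal/mol apart, inside the margin. This step's electronic barrier is better taken from ωB97M-V/def2-TZVP, which on the same geometries gives 25.2 kcal/mol.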